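Which bonds have to be made and broken in `O=[c:4]1[o:1][c:9](-c2ccc(C(F)(F)F)cc2)[n:2][n:7]1C1CC1>>O=[C:4]=[O:1].FC(F)(F)c1ccc([C:9]#[N+:2][N-:7]C2CC2)cc1`? C9-O1 and N7-C4 break, and no two atoms that stand apart in the reactant become bonded. As drawn, from left to right, this step is a loss of carbon dioxide from a 1,3,4-oxadiazol-2(3H)-one to a nitrile imine.

What is the reactant, `O=[c:4]1[o:1][c:9](-c2ccc(C(F)(F)F)cc2)[n:2][n:7]1C1CC1`? It holds a five-membered ring of O1, C4, N7, N2 and C9. C4 is the ring's carbonyl carbon: it carries an exocyclic oxygen by a double bond and is joined to O1 and N7. O1 links C4 to C9. On the other side of the ring, C9 is joined to N2 by a double bond, and N2 is joined to N7 by a single bond.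

What sits at the reacting atoms? C9 bears a phenyl ring with a trifluoromethyl group in its para position. N7 bears a cyclopropyl group. O1 and N2 bear no substituent.

What is new in the products? The one ring gives two molecules, `O=[C:4]=[O:1]` and `FC(F)(F)c1ccc([C:9]#[N+:2][N-:7]C2CC2)cc1`. In carbon dioxide, C4-O1 rises to a double bond, and C4 now bears two doubly bonded oxygens. In the nitrile imine, C9 and N2 are joined by a triple bond, N2 carries a formal positive charge and N7 a formal negative charge. C9 now bears the phenyl ring and N2 alone, and N7 bears N2 and the cyclopropyl group alone.

Barriers from the reactant at its lowest located minimum, in electronic energy, in the gas phase, on geometries optimised at B3LYP-D3(BJ)/def2-SVP. From M06-2X/def2-TZVP to ωB97M-V/def2-TZVP this step's barrier goes from 61.3 kcal/mol to 62.7 kcal/mol: by +1.4 kcal/mol. In its class 111 steps are computed alike, median move +0.9 kcal/mol; between +0.5 kcal/mol and +1.5 kcal/mol fall eight of ten moves: this step lies inside that span. Take the barrier at M06-2X/def2-TZVP of a next step computed alike and add the median of its class; the barrier at ωB97M-V/def2-TZVP should lie within 0.6 kcal/mol of that: no fewer than eight of ten counted steps lay within the allowance. With no median added, this step's two barriers, 61.3 kcal/mol and 62.7 kcal/mol, are 1.4 kcal/mol apart; the sum comes to 62.2 kcal/mol with the median, 0.5 kcal/mol away: within the allowance. The 111 steps counted do not include this step.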